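`Cl[C:5]([CH:3]=[CH2:1])=[CH2:9].c1cc(C[CH:7]=[O:2])ccn1`

What is "the barrier" of this ring closure, when one saddle point seems to carry several numbers?

Two bonds have to form, C1-C7 and C9-O2, and the step as drawn is `Cl[C:5]([CH:3]=[CH2:1])=[CH2:9].c1cc(C[CH:7]=[O:2])ccn1>>Cl[C:5]1=[CH:3][CH2:1][C@H:7](Cc2ccncc2)[O:2][CH2:9]1`. Nothing is broken outright: C1-C3, C5-C9 and C7-O2 each drops to a single bond, and C3-C5 rises to a double bond. The chlorine stays on C5, and C7 keeps its pyridylmethyl group. The product ring holds six atoms: C1, C3, C5, C9, O2 and C7. The step drawn here, read from left to right, is a hetero-Diels-Alder reaction of a diene with a heterodienophile. In the calculation the transition state is exo, with the reacting atoms in a ring of six.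

So, how high is the saddle point? Which kind of energy is being quoted, and from which starting point is it counted?

Let us fix one convention to begin with. What follows is electronic energy at ωB97M-V/def2-TZVP on geometries from B3LYP-D3(BJ)/def2-SVP in the gas phase, with each barrier counted from the separated molecules, wherever nothing else is named. The calculation gives the step a barrier of 25.8 kcal/mol at ωB97M-V/def2-TZVP//B3LYP-D3(BJ)/def2-SVP in the gas phase, in electronic energy, above the separated molecules.

Now take the kinds of energy in turn, starting from that bare electronic value. With zero-point energy, the step has a barrier of 28.1 kcal/mol at ωB97M-V/def2-TZVP//B3LYP-D3(BJ)/def2-SVP in the gas phase, in electronic energy with zero-point energy, above the separated molecules. Enthalpy brings a barrier of 27.1 kcal/mol at ωB97M-V/def2-TZVP//B3LYP-D3(BJ)/def2-SVP in the gas phase, in enthalpy, above the separated molecules. Free energy brings a barrier of 41.9 kcal/mol at ωB97M-V/def2-TZVP//B3LYP-D3(BJ)/def2-SVP in the gas phase, in free energy (harmonic, 1 atm), above the separated molecules.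

The treatment of low modes after Grimme gives each vibration an entropy between that of a harmonic oscillator and that of a free rotor, closer to the rotor the softer the vibration, while zero-point energy and enthalpy stay harmonic. This treatment brings a barrier of 42.6 kcal/mol at ωB97M-V/def2-TZVP//B3LYP-D3(BJ)/def2-SVP in the gas phase, in free energy (low modes after Grimme, 1 atm), above the separated molecules.

The standard state is the next thing to vary. The harmonic treatment then has a barrier of 40.0 kcal/mol at ωB97M-V/def2-TZVP//B3LYP-D3(BJ)/def2-SVP in the gas phase, in free energy (harmonic, 1 M), above the separated molecules. The treatment after Grimme has a barrier of 40.7 kcal/mol at ωB97M-V/def2-TZVP//B3LYP-D3(BJ)/def2-SVP in the gas phase, in free energy (low modes after Grimme, 1 M), above the separated molecules.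

Every figure so far starts from the separated molecules. The two partners can also form a complex, and that minimum is a starting point of its own. Counted from there, the step has a barrier of 27.9 kcal/mol at ωB97M-V/def2-TZVP//B3LYP-D3(BJ)/def2-SVP in the gas phase, in electronic energy, above the complex of the two partners. The same starting point yields a barrier of 33.5 kcal/mol at ωB97M-V/def2-TZVP//B3LYP-D3(BJ)/def2-SVP in the gas phase, in free energy (harmonic, 1 M), above the complex of the two partners.

And where does the step lead? The step shows a reaction energy of -27.7 kcal/mol at ωB97M-V/def2-TZVP//B3LYP-D3(BJ)/def2-SVP in the gas phase, in electronic energy, between the minima at the two ends of the path. It also shows a reaction energy of -26.3 kcal/mol at B3LYP-D3(BJ)/def2-SVP in the gas phase, in electronic energy, between the minima at the two ends of the path.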